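Take `[N-:6]=[N+:4]=[O:1].CC(C)C[CH:9]=[CH2:8]>>CC(C)C[C@H:9]1[O:1][N:4]=[N:6][CH2:8]1`. Two bonds have to be made, O1-C9 and N6-C8, and no bond is drawn as breaking outright: O1-N4 drops to a single bond, and C9-C8 drops to a single bond. At the transition state the reacting atoms form a ring of five atoms. The product `CC(C)C[C@@H:9]1[CH2:8][N:6]=[N:4][O:1]1` carries a ring made of O1, N4, N6, C8 and C9.

All twelve members start from the same partner `[N-:6]=[N+:4]=[O:1]` and an alkene with a bare methylene end at C8. What changes is the one group on C9. That group always sits on the carbon that bonds to O1, and C8, the carbon that bonds to N6, carries no group in any member.

As a synthetic chemist I sort the twelve by the atom that joins the group to C9. A saturated carbon does that job in isobutyl, tert-butyl, cyclopropyl, cyclobutyl, methoxymethyl and allyl; the alkene `C=CCOC` is one of these. A carbonyl carbon does it in tert-butoxycarbonyl, `C=CC(=O)OC(C)(C)C`. Oxygen does it in trimethylsiloxy, isopropoxy and methoxycarbonyloxy, as in `C=COC(C)C`. Nitrogen does it in acetyl(methyl)amino, `C=CN(C)C(C)=O`, and boron in dimethoxyboryl, `C=CB(OC)OC`.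

What I want from these is plain: how high is each barrier, and which other quantity changes along with it? Unless something else is named, an energy here is an electronic energy at ωB97M-V/def2-TZVP on geometries from B3LYP-D3(BJ)/def2-SVP in the gas phase and a barrier is counted from the separated molecules.

Now the computed barriers, taken in neighbouring pairs. Start with a plain chain on carbon against a carbonyl carbon: the barrier in electronic energy above the separated molecules at ωB97M-V/def2-TZVP//B3LYP-D3(BJ)/def2-SVP in the gas phase for the isobutyl member, 27.8 kcal/mol, and that for the tert-butoxycarbonyl member, 27.9 kcal/mol, are about the same. For boron against oxygen, the barrier in electronic energy above the separated molecules at ωB97M-V/def2-TZVP//B3LYP-D3(BJ)/def2-SVP in the gas phase for the dimethoxyboryl member, 25.9 kcal/mol, and that for the isopropoxy member, 26.0 kcal/mol, are about the same. For the two ring groups, the barrier in electronic energy above the separated molecules at ωB97M-V/def2-TZVP//B3LYP-D3(BJ)/def2-SVP in the gas phase for the cyclobutyl member, 27.0 kcal/mol, and that for the cyclopropyl member, 27.8 kcal/mol, are about the same. For the chain with an ether oxygen and the chain with a second double bond, the barrier in electronic energy above the separated molecules at ωB97M-V/def2-TZVP//B3LYP-D3(BJ)/def2-SVP in the gas phase for the methoxymethyl member, 28.4 kcal/mol, and that for the allyl member, 28.0 kcal/mol, are about the same. For nitrogen against a carbon bearing three methyl groups, the barrier in electronic energy above the separated molecules at ωB97M-V/def2-TZVP//B3LYP-D3(BJ)/def2-SVP in the gas phase for the acetyl(methyl)amino member, 27.2 kcal/mol, and that for the tert-butyl member, 27.3 kcal/mol, are about the same. Two oxygen groups remain, and one comes with a barrier for the trimethylsiloxy member of 27.0 kcal/mol in electronic energy above the separated molecules at ωB97M-V/def2-TZVP//B3LYP-D3(BJ)/def2-SVP in the gas phase. The other comes with a barrier for the methoxycarbonyloxy member of 28.2 kcal/mol in electronic energy above the separated molecules at ωB97M-V/def2-TZVP//B3LYP-D3(BJ)/def2-SVP in the gas phase. The series covers a range of 2.5 kcal/mol between the lowest and the highest value of the barrier in electronic energy above the separated molecules at ωB97M-V/def2-TZVP//B3LYP-D3(BJ)/def2-SVP in the gas phase in the series.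

Two further terms come in now. By bond order is meant the Wiberg bond order in the IAO basis, by charge the IAO charge, at B3LYP-D3(BJ)/def2-SVP.

Take the carbon that bears the group, member by member. Among the saturated carbon groups the calculation has -0.05 e on C9 at the transition state of the isobutyl member, -0.06 e on C9 at the transition state of the tert-butyl member and -0.05 e on C9 at the transition state of the cyclopropyl member. The others of that kind carry -0.06 e on C9 at the transition state of the cyclobutyl member, -0.08 e on C9 at the transition state of the methoxymethyl member and -0.05 e on C9 at the transition state of the allyl member. The oxygen groups carry 0.15 e on C9 at the transition state of the trimethylsiloxy member, 0.13 e on C9 at the transition state of the isopropoxy member and 0.11 e on C9 at the transition state of the methoxycarbonyloxy member. The last three carry 0.01 e on C9 at the transition state of the acetyl(methyl)amino member, -0.12 e on C9 at the transition state of the tert-butoxycarbonyl member and -0.22 e on C9 at the transition state of the dimethoxyboryl member.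

Does the charge on C9 at the transition state go along with the barrier?

Among the twelve members, in eleven of the twenty-one pairs that differ in both, the lower barrier in electronic energy above the separated molecules at ωB97M-V/def2-TZVP//B3LYP-D3(BJ)/def2-SVP in the gas phase goes with the more negative charge on C9 at the transition state, in the other ten with the more positive: the two do not go one way together; in three further pairs the barrier differs though that charge does not.

Next comes how evenly the two new bonds come on. With nitrogen or oxygen on C9 the calculation has a synchronicity of 0.67 at the transition state of the acetyl(methyl)amino member, a synchronicity of 0.71 at the transition state of the isopropoxy member and a synchronicity of 0.72 at the transition state of the trimethylsiloxy member. Beside these stand a synchronicity of 0.79 at the transition state of the methoxycarbonyloxy member and a synchronicity of 0.87 at the transition state of the methoxymethyl member.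

Which new bond has come further in the nitrogen and oxygen members? N6-C8 is further along than O1-C9 at the transition state of the acetyl(methyl)amino member, and N6-C8 is further along than O1-C9 at the transition state of the isopropoxy member. Likewise, at the transition state of the trimethylsiloxy member, O1-C9 is less advanced than N6-C8, and N6-C8 is further along than O1-C9 at the transition state of the methoxycarbonyloxy member.

How far have the new bonds come at that point? In the calculation the two forming bonds have made 42% of their change in bond order on average at the transition state of the dimethoxyboryl member, and the two forming bonds have made 37% of their change in bond order on average at the transition state of the trimethylsiloxy member. On the position along the path, the transition state of the dimethoxyboryl member is central, and the transition state of the trimethylsiloxy member is early.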